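I start with the drawing. Here is the step for the trimethylsilyl member: `C[Si](C)(C)/[CH:2]=[CH:3]/[CH2:9][B:8](Cl)Cl>>C[Si](C)(C)[C@H:2]([CH:3]=[CH2:9])[B:8](Cl)Cl`. B8 carries two chlorines and sits on C9. C9 is joined to C3, and C3 is double-bonded to C2. C2 carries the trimethylsilyl group. The other member is `Cl[B:8](Cl)[CH2:9]/[CH:3]=[CH:2]/c1ccncc1`, with a 4-pyridyl ring on C2 in that place. Nothing else differs. The change sits directly on an atom that gains a bond. B8-C2 forms. B8-C9 breaks. C3-C9 rises to a double bond, and C3-C2 drops to a single bond.

The forecaster pictured a bridged allyl unit with B8 bound to both ends. The forecaster reasoned that C2 would take up partial negative charge as B8 drew near. It reasoned that the 4-pyridyl ring would spread this charge very well and pull the barrier down. It assumed that the conjugation between alkene and ring would largely persist. The forecaster expected the trimethylsilyl group to help only through polarization. It thought the three methyl groups beside C2 would push the barrier up. The forecaster concluded that the 4-pyridyl member would have the lower barrier and guessed a figure for the gap.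

Now the barriers. What follows is electronic energy at ωB97M-V/def2-TZVP on geometries from B3LYP-D3(BJ)/def2-SVP in the gas phase, with each barrier counted from the reactant at its lowest located minimum, wherever nothing else is named. The blind forecast that the 4-pyridyl member would have the lower barrier does not hold: the barrier in electronic energy above the reactant at its lowest located minimum at ωB97M-V/def2-TZVP//B3LYP-D3(BJ)/def2-SVP in the gas phase for the 4-pyridyl member, 22.5 kcal/mol, is higher than that for the trimethylsilyl member, 19.0 kcal/mol. Next, the size of the gap. The blind forecast of 3.0 kcal/mol for the gap by which the 4-pyridyl member would lie below the other, both barriers taken in electronic energy above the reactant at its lowest located minimum at ωB97M-V/def2-TZVP//B3LYP-D3(BJ)/def2-SVP in the gas phase, came out 6.5 kcal/mol too large. Member against member, the barrier in electronic energy above the reactant at its lowest located minimum at ωB97M-V/def2-TZVP//B3LYP-D3(BJ)/def2-SVP in the gas phase of the 4-pyridyl member lies 3.5 kcal/mol above that of the trimethylsilyl member.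

I open each transition state now. Bond orders are Wiberg bond orders in the IAO basis and charges are IAO charges, at B3LYP-D3(BJ)/def2-SVP. The group sits on C2. The bond to ask about is B8-C2. The two members are about the same in the B8-C2 distance, the charge on B8 and the charge on C9, all at the transition state. My next question is the breaking bond, B8-C9. B8-C9 at the transition state of the 4-pyridyl member, 1.89 Å, is longer than that bond at the transition state of the trimethylsilyl member, 1.84 Å. Now each member on its own. At the transition state of the trimethylsilyl member, B8-C2 is further along than B8-C9. At the transition state of the 4-pyridyl member, B8-C9 is less advanced than B8-C2. Where on the path do these saddle points stand? The transition state is central in both members.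

Back to C2, the atom that bears the change. The charge on C2 at the transition state of the trimethylsilyl member, -0.47 e, is more negative than that at the transition state of the 4-pyridyl member, -0.19 e. Where does the step end? The reaction energy in electronic energy between the reactant and the product, each at its lowest located minimum at ωB97M-V/def2-TZVP//B3LYP-D3(BJ)/def2-SVP in the gas phase for the 4-pyridyl member, 4.5 kcal/mol, is higher than that for the trimethylsilyl member, -4.9 kcal/mol. One last pair of barriers. The barrier in electronic energy above the reactant at its lowest located minimum at B3LYP-D3(BJ)/def2-SVP in the gas phase for the trimethylsilyl member, 21.2 kcal/mol, is lower than that for the 4-pyridyl member, 26.0 kcal/mol.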